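`CS[C@@]1(C)C[C@@H:3]2[N:7]=[N:5][C@@:6]1(C)[N:9]=[N:8]2`

The bonds to settle are C6-N9 and N8-C3 in this reaction: `CS[C@@]1(C)C[C@@H:3]2[N:7]=[N:5][C@@:6]1(C)[N:9]=[N:8]2>>CS[C@@]1(C)C[CH:3]=[N:7][N:5]=[C:6]1C.[N:8]#[N:9]`. The step drawn here, read from left to right, is a retro-Diels-Alder loss of dinitrogen from the bicyclic adduct of an azine and an alkene. The reactant `CS[C@@]1(C)C[C@H:3]2[N:8]=[N:9][C@:6]1(C)[N:5]=[N:7]2` is a bicycle whose two bridgehead carbons, C3 and C6, are joined by three bridges of two atoms each: the N7-N5 double bond, the N9-N8 double bond, and a two-carbon bridge. C3 carries a hydrogen, N7, N8 and the methylene carbon of that carbon bridge. C6 carries a methyl group, N5, N9 and the other bridge carbon, which is quaternary and holds a methyl group and a methylthio group. Both C6-N9 and N8-C3 break, and no new bond is made. N8 and N9 depart as dinitrogen `[N:8]#[N:9]`, and N9-N8 rises to a triple bond. In the six-membered ring of `CS[C@@]1(C)C[CH:3]=[N:7][N:5]=[C:6]1C`, C3-N7 rises to a double bond, C6-N5 rises to a double bond and N7-N5 drops to a single bond. C3 now bears a hydrogen, the methylene carbon and N7, and C6 bears its methyl group, the quaternary carbon and N5. Both barriers are electronic energies in the gas phase, counted from the reactant at its lowest located minimum, on geometries from B3LYP-D3(BJ)/def2-SVP. At B3LYP-D3(BJ)/def2-SVP this step's barrier is 9.1 kcal/mol, at B3LYP-D3(BJ)/def2-TZVP 7.7 kcal/mol: a move by -1.4 kcal/mol. The 376 steps of its class computed alike show -1.3 kcal/mol in the median for that change, eight of ten between -1.5 kcal/mol and -1.1 kcal/mol: this step lies inside that span. For a next step of this class computed alike, add the class's median to its barrier at B3LYP-D3(BJ)/def2-SVP and allow 0.2 kcal/mol either way for the barrier at B3LYP-D3(BJ)/def2-TZVP: of the steps counted, eight of ten or more bear that out. With nothing added this step's barriers at B3LYP-D3(BJ)/def2-SVP and at B3LYP-D3(BJ)/def2-TZVP lie 1.4 kcal/mol apart; with the median added the sum reads 7.8 kcal/mol and misses by 0.1 kcal/mol: within the allowance. This step is itself among the 376 steps counted.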